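What separates two calculations of the barrier for this step, and what should I allow for on a next step of its kind?

Let us start with the drawing: `Cc1cc(C#N)c[n:5][c:4]1[N:6]=[N+:2]=[N-:8]>>Cc1cc(C#N)c[n:5]2[c:4]1[n:6][n:2][n:8]2`.

As drawn, from left to right, this step is an azide-tetrazole ring closure.

The reactant is a pyridine with three substituents. An azide group sits on C4 and is attached through N6. C4 is bonded to the ring nitrogen N5, and its other ring neighbour is the carbon that bears the methyl group. N5 has no substituent, and its second ring neighbour is a carbon bearing hydrogen; the next carbon round carries the cyano group. Along the azide chain from N6, N2 bears a positive formal charge and the end atom N8 a negative one.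

The drawing calls for one new bond: N5-N8 forms, joining the end of the chain to the ring nitrogen. C4-N6, single in the reactant, gains double-bond character. The product has a new five-membered tetrazole ring fused to the six-membered ring, and it bears no formal charges.

On geometries from B3LYP-D3(BJ)/def2-SVP throughout: electronic energies in the gas phase, with barriers from the reactant at its lowest located minimum.

-3.5 kcal/mol: by so much this step's barrier moves from M06-2X/def2-TZVP, 23.8 kcal/mol, to ωB97M-V/def2-TZVP, 20.3 kcal/mol.

Over 430 steps of the class, computed alike, that change has a median of -3.4 kcal/mol; its middle eight tenths run from -3.6 kcal/mol to -2.9 kcal/mol: this step lies inside that span.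

For a next step of this class computed alike, add the class's median to its barrier at M06-2X/def2-TZVP and allow 0.5 kcal/mol either way for the barrier at ωB97M-V/def2-TZVP: for eight of ten or more of the counted steps the allowance was enough.

With no median added, this step's two barriers, 23.8 kcal/mol and 20.3 kcal/mol, are 3.5 kcal/mol apart; the sum comes to 20.4 kcal/mol with the median, 0.1 kcal/mol away: within the allowance.

This step does not belong to the 430 steps counted.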